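Let us start with what we can read off the board. The first molecule is `[CH2:4]=[N+:3]([O-:1])CC`: N3 carries an ethyl group, C4 is a methylene end, O1 has the formal negative charge and N3 the formal positive one. The second is `C/[CH:8]=[CH:5]\C1OCCO1`: C8 carries a methyl group and C5 carries a dioxolane ring. We write the whole step out as `CC[N+:3](=[CH2:4])[O-:1].C/[CH:8]=[CH:5]\C1OCCO1>>CC[N:3]1[CH2:4][C@H:5](C2OCCO2)[C@H:8](C)[O:1]1`.

The step drawn here, read from left to right, is a 1,3-dipolar cycloaddition of a nitrone to an alkene.

Reading the drawing, C4-C5 forms, O1-C8 forms, C5-C8 drops to a single bond and C4-N3 drops to a single bond. The product, `CC[N:3]1[CH2:4][C@H:5](C2OCCO2)[C@H:8](C)[O:1]1`, has a five-membered ring made of O1, N3, C4, C5 and C8. The transition state we follow is the exo one.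

How hard should this be? The forecaster reasoned that the acetal would withdraw only mildly and the methyl would donate modestly. The forecaster expected a moderate frontier-orbital gap. The barrier should then be that of an unactivated alkene meeting an alkyl nitrone, somewhat raised by the cis substitution. For the overall energy, the forecaster reasoned that two pi bonds would give way to two sigma bonds. The forecaster argued that losing the dipolar stabilization of the nitrone would temper that gain. The cis substituents on the new ring should cost a little more.

Before we put a height on the step, we fix our terms: here the level is ωB97M-V/def2-TZVP//B3LYP-D3(BJ)/def2-SVP in the gas phase, energies are told in electronic energy and a barrier is measured from the separated molecules, save where something else is named. The climb to the saddle point comes out as a 10.9 kcal/mol barrier above the separated molecules, in electronic energy at ωB97M-V/def2-TZVP//B3LYP-D3(BJ)/def2-SVP in the gas phase. As to that height, the blind forecast of 16.0 kcal/mol for the barrier in electronic energy above the separated molecules at ωB97M-V/def2-TZVP//B3LYP-D3(BJ)/def2-SVP in the gas phase was 5.1 kcal/mol too high.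

Now we ask where the count starts. Take the complex as the starting point and we have a 15.8 kcal/mol barrier above the complex of the two partners, in electronic energy at ωB97M-V/def2-TZVP//B3LYP-D3(BJ)/def2-SVP in the gas phase.

We can also ask how far apart the two starting points lie on the level that supplied our geometries. Counted from the complex of the two partners the barrier in electronic energy at B3LYP-D3(BJ)/def2-SVP in the gas phase is 8.7 kcal/mol higher than counted from the separated molecules. One caution: in a basis of this size each partner borrows the other's basis functions once the two are close, which lowers the complex and the transition state by a few kcal/mol against the separated molecules (basis-set superposition).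

Now we hold the structures still and change the method. Keeping the structures of the saddle point and of the minima on both sides as B3LYP-D3(BJ)/def2-SVP gave them, the barrier in electronic energy above the separated molecules in the gas phase is 4.7 kcal/mol at B3LYP-D3(BJ)/def2-SVP, 11.3 kcal/mol at B3LYP-D3(BJ)/def2-TZVP, 3.5 kcal/mol at PBE0-D3(BJ)/def2-SVP and 10.9 kcal/mol at ωB97M-V/def2-TZVP. Taking the basis set first, set against B3LYP-D3(BJ)/def2-SVP, B3LYP-D3(BJ)/def2-TZVP//B3LYP-D3(BJ)/def2-SVP raises the barrier, counted from the separated molecules, by 6.6 kcal/mol; both barriers are in electronic energy in the gas phase. Taking the functional next, set against B3LYP-D3(BJ)/def2-SVP, PBE0-D3(BJ)/def2-SVP//B3LYP-D3(BJ)/def2-SVP lowers the barrier, counted from the separated molecules, by 1.2 kcal/mol; both barriers are in electronic energy in the gas phase.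

Where does the step lead? The path delivers a reaction energy of -32.0 kcal/mol between the minima at the two ends of the path, in electronic energy at ωB97M-V/def2-TZVP//B3LYP-D3(BJ)/def2-SVP in the gas phase. We also have a reaction energy of -25.2 kcal/mol between the minima at the two ends of the path, in electronic energy at B3LYP-D3(BJ)/def2-SVP in the gas phase. The two sides give a reaction energy of -38.0 kcal/mol between the separate, relaxed molecules of the two sides, in electronic energy at ωB97M-V/def2-TZVP//B3LYP-D3(BJ)/def2-SVP in the gas phase. The blind forecast of -26.0 kcal/mol for the reaction energy in electronic energy between the separate, relaxed molecules of the two sides at ωB97M-V/def2-TZVP//B3LYP-D3(BJ)/def2-SVP in the gas phase was 12.0 kcal/mol too high.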